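Which bonds change in the step `C[C:9]#[N+:5][N-:2]/[C:3](C)=[N:6]/C1CC1>>C[c:9]1[n:5][n:2][c:3](C)[n:6]1C1CC1`, and where does its barrier stand among the steps of its class?

A methyl group sits on C9, a second methyl group sits on C3, and a cyclopropyl group sits on N6. The step drawn here, read from left to right, is a ring closure of an N-imidoyl nitrile imine to a 4H-1,2,4-triazole.

The reactant is an open chain that runs C9, N5, N2, C3, N6. C9 is joined to N5 by a triple bond, and N5 carries the formal positive charge. N2 carries the formal negative charge and is joined by single bonds to N5 and to C3. C3 is joined to N6 by a double bond. The two ends of the chain, C9 and N6, stand unbonded in the reactant.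

The new bond is C9-N6. The product is a neutral five-membered ring of three nitrogen atoms and two carbon atoms. In one Kekulé form of that ring, C3-N6 drops to a single bond, N2-C3 rises to a double bond, and C9-N5, triple in the reactant, is a double bond. N6 now has three bonded neighbours: C9, C3 and the cyclopropyl carbon.

On geometries from B3LYP-D3(BJ)/def2-SVP throughout: electronic energies in the gas phase, with barriers from the reactant at its lowest located minimum. The barrier of this step: 5.3 kcal/mol at B3LYP-D3(BJ)/def2-SVP; 4.1 kcal/mol at ωB97M-V/def2-TZVP; the move, -1.2 kcal/mol. The 65 steps of its class computed alike show -1.1 kcal/mol in the median for that change, eight of ten between -1.8 kcal/mol and -0.8 kcal/mol: this step lies inside that span. For a next step of this class computed alike, add the class's median to its barrier at B3LYP-D3(BJ)/def2-SVP and allow 0.7 kcal/mol either way for the barrier at ωB97M-V/def2-TZVP: for eight of ten or more of the counted steps the allowance was enough. Before anything is added, this step's two barriers stand 1.2 kcal/mol apart; with the median added the sum reads 4.2 kcal/mol and misses by 0.1 kcal/mol: within the allowance. This step is itself among the 65 steps counted.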